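The step as drawn is `CO/[CH:3]=[CH:8]/[CH:7]=[CH:2]/C.C[CH:6]=[O:4]>>CO[C@H:3]1[CH:8]=[CH:7][C@@H:2](C)[O:4][C@H:6]1C`.

The step drawn here, read from left to right, is a hetero-Diels-Alder reaction of a diene with a heterodienophile.

A methoxy group sits on C3 and a methyl group on C2, and these two carbons are the ends of the diene's four-carbon unit, which runs C3, C8, C7, C2. The diene is therefore an open chain of five carbons with an oxygen substituent at one end and with double bonds at C3-C8 and C7-C2. The heterodienophile is acetaldehyde, an aldehyde whose carbonyl carbon C6 carries a methyl group and whose carbonyl oxygen is O4. Two separate molecules stand on the reactant side, and one stands on the product side. That one molecule is a ring of six atoms, five carbons and one oxygen, read in the order C3, C8, C7, C2, O4, C6. Two bonds are new in it: C3-C6 joins the methoxy-bearing end of the diene to the aldehyde carbon, and C2-O4 joins the methyl-bearing end to the aldehyde oxygen. C3-C8 and C7-C2 each drop to a single bond, C6-O4 drops to a single bond, and C8-C7 rises to a double bond. The product is drawn with a defined configuration at each of the three stereocentres C3, C2 and C6.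

The level is B3LYP-D3(BJ)/def2-SVP in the gas phase, for geometries and harmonic frequencies too; both reaction energies are differences between the separate, relaxed molecules of the two sides, product side less reactant side; the class is one in which two molecules become one. This step's reaction energy is -19.0 kcal/mol in electronic energy and -14.0 kcal/mol with zero-point energy: a correction of +5.0 kcal/mol. Every vibration keeps some energy even at absolute zero, its zero-point energy; where two molecules join, part of their translation and rotation turns into new vibrations, which add to the product side's zero-point energy. Over 22,029 computed steps of every class in which two molecules become one (up to 28 non-hydrogen atoms), the middle one of the corrections is +4.5 kcal/mol; four in five stay between +3.4 kcal/mol and +5.6 kcal/mol; without a class to go by, the estimate is the electronic reaction energy plus 4.5 kcal/mol, give or take 1.1 kcal/mol. That count is mostly of cycloadditions, though, and a whole class of any kind can lie outside its margin. Set apart as this class, 648 counted steps show a median correction of +5.0 kcal/mol, with +3.4 kcal/mol to +5.7 kcal/mol for four in five; this step's own correction lies inside that range. With the class known, add 5.0 kcal/mol to a further step's electronic reaction energy to get the one with zero-point energy, with a margin of 1.6 kcal/mol, that range's farthest reach from its median; such a margin covers the correction alone and says nothing of how accurate either reaction energy is. On this step, by the count of molecules alone, -19.0 kcal/mol plus 4.5 kcal/mol gives -14.5 kcal/mol, 0.5 kcal/mol from the computed -14.0 kcal/mol: inside the count's margin of 1.1 kcal/mol. The class's rule on this step: -19.0 kcal/mol plus 5.0 kcal/mol gives -14.0 kcal/mol, which is the computed value to the tenth; here the class's rule comes nearer.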